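`CC(=O)OC[N+:9](=[CH2:7])[CH-:6]/[CH:3]=[CH:4]\[CH3:1]`

Two bonds to hydrogen are at stake in this step, H1-C1 and H1-C7, and the reaction as drawn carries the labels for both carbons: `CC(=O)OC[N+:9](=[CH2:7])[CH-:6]/[CH:3]=[CH:4]\[CH3:1]>>CC(=O)OC[N:9]([CH3:7])/[CH:6]=[CH:3]\[CH:4]=[CH2:1]`. The step drawn here, read from left to right, is a [1,6] shift of hydrogen from a methyl group, cis to the dipole on the far carbon of the vinyl group, to the methylene end of a vinyl azomethine ylide, giving an N-methyl-1-aminodiene.

The reactant is an overall neutral molecule that carries two formal charges, plus on N9 and minus on C6. The charged unit of the ylide spans C7, N9 and C6, with C7 as the methylene carbon joined to N9 by a double bond. C1 is a methyl carbon, and H1 is one of its three hydrogens. C1 and C7 are the two ends of a chain of six heavy atoms that runs through C4, C3, C6 and N9. N9 also bears an acetoxymethyl group, which holds the ester group of the molecule.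

The product is an uncharged aminodiene with N9 attached at C6, one end of the diene. On the product side H1-C7 is the new bond and H1-C1 is gone. C7 has become a methyl carbon, and C1 has become a terminal methylene carbon. N9-C7 drops to a single bond. C1-C4 rises to a double bond, C4-C3 drops to a single bond, and C3-C6 rises to a double bond. Neither formal charge remains in the drawing.

In this class one molecule becomes another; the two reaction energies told here are taken between the reactant and the product, each at its lowest located minimum, as the product side's energy less the reactant side's; geometries, harmonic frequencies and energies are all computed at B3LYP-D3(BJ)/def2-SVP in the gas phase; 298.15 K, every species an ideal gas at 1 atm; the entropy term means minus the temperature times the entropy of the product side less that of the reactant side, so lost entropy shows as a plus. This step has an electronic reaction energy of -27.4 kcal/mol; in free energy it stands at -25.7 kcal/mol: a correction of +1.7 kcal/mol. The entropy term alone comes to +0.7 kcal/mol: as many molecules leave as entered, and what changes is mostly vibration; beside the entropy term stands +1.0 kcal/mol of zero-point energy and thermal enthalpy. Across all classes, over 17,607 computed steps in which one molecule becomes another (none larger than 26 non-hydrogen atoms), +0.1 kcal/mol is the median correction, and from -1.6 kcal/mol to +3.1 kcal/mol lie four in five; where no class is known, the rule by the count of molecules adds nothing to the electronic reaction energy; keep a margin of 3.0 kcal/mol. Narrowed to this class (127 counted steps) the median correction is +1.4 kcal/mol and four in five fall between +0.3 kcal/mol and +2.5 kcal/mol; the step told here stands inside that range. The class's own rule puts the reaction energy in free energy of a further step of the class at its electronic reaction energy plus 1.4 kcal/mol, margin 1.1 kcal/mol (how far that range reaches from its median: at least four in five of the counted steps stay within that margin); a margin here is on the correction alone, not on the reaction energy's own accuracy; this class's margin exceeds half of its median correction (1.1 kcal/mol against 1.4 kcal/mol): four in five counted steps are corrected the same way, by anything from +0.3 kcal/mol to +2.5 kcal/mol, so the class's rule gives the sign rather than the amount. Here the rule by the count of molecules leaves -27.4 kcal/mol as it stands, and the calculation gives -25.7 kcal/mol: a gap of 1.7 kcal/mol, inside that rule's margin of 3.0 kcal/mol. The class's rule on this step: -27.4 kcal/mol plus 1.4 kcal/mol gives -26.0 kcal/mol, which lies 0.3 kcal/mol from the computed -25.7 kcal/mol, inside the class's margin of 1.1 kcal/mol; here the class's rule comes nearer.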